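Look at what sits on the reacting atoms in this step: `C[C:9](=[O:3])[C:4](C1CCC1)=[C:6]=[O:10].C[C:2](C(F)(F)F)=[O:8]>>C[C:9]1=[C:4](C2CCC2)[C:6](=[O:10])[O:8][C@:2](C)(C(F)(F)F)[O:3]1`. On the left, C9 carries a methyl group and a double bond to O3. Next to it stands C4, which bears a cyclobutyl group. C4 is doubly bonded to C6, and C6 is doubly bonded to O10, so C6 holds two double bonds. In the second molecule, C2 carries a methyl group, a trifluoromethyl group and a double bond to O8.

What must change? Two bonds form, O3-C2 and C6-O8, and a six-membered ring closes through O3, C9, C4, C6, O8 and C2. C2-O8 drops to a single bond, as do O3-C9 and C4-C6, while C9-C4 rises to a double bond. The step drawn here, read from left to right, is a [4+2] cycloaddition of an alpha-oxoketene with a carbonyl compound to a 1,3-dioxin-4-one.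

The saddle point of this step and the minima on both sides were optimised at B3LYP-D3(BJ)/def2-SVP in gas phase. Every other level you meet in this case is a single point on those geometries. So what is open? How high is the barrier at each level, and how far does that number differ from level to level? Energies are given in electronic energy at B3LYP-D3(BJ)/def2-SVP in the gas phase, unless something else is named, and a barrier is counted from the separated molecules.

Take the shifts before the barriers. Your next level shares its basis set with the level of the geometries, and its functional is a different one. In the calculation, set against B3LYP-D3(BJ)/def2-SVP, ωB97X-D/def2-SVP//B3LYP-D3(BJ)/def2-SVP raises the barrier, counted from the separated molecules, by 3.0 kcal/mol, both in electronic energy in the gas phase. Now change the basis set as well. Computed on those geometries, set against B3LYP-D3(BJ)/def2-SVP, ωB97X-D/6-311+G(d,p)//B3LYP-D3(BJ)/def2-SVP raises the barrier, counted from the separated molecules, by 6.7 kcal/mol, both in electronic energy in the gas phase.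

And the barriers themselves? Begin with the level of the geometries. The step has a barrier of 3.1 kcal/mol in electronic energy above the separated molecules at B3LYP-D3(BJ)/def2-SVP in the gas phase. Next in the same order comes a barrier of 6.1 kcal/mol in electronic energy above the separated molecules at ωB97X-D/def2-SVP//B3LYP-D3(BJ)/def2-SVP in the gas phase. Then you reach a barrier of 9.9 kcal/mol in electronic energy above the separated molecules at ωB97X-D/6-311+G(d,p)//B3LYP-D3(BJ)/def2-SVP in the gas phase.

What about the product set against the two starting molecules? Keep the same order of levels. The calculation has a reaction energy in electronic energy between the separate, relaxed molecules of the two sides at B3LYP-D3(BJ)/def2-SVP in the gas phase that comes to -32.9 kcal/mol. Next stands a reaction energy in electronic energy between the separate, relaxed molecules of the two sides at ωB97X-D/def2-SVP//B3LYP-D3(BJ)/def2-SVP in the gas phase that comes to -36.6 kcal/mol. Then comes a reaction energy in electronic energy between the separate, relaxed molecules of the two sides at ωB97X-D/6-311+G(d,p)//B3LYP-D3(BJ)/def2-SVP in the gas phase that comes to -27.0 kcal/mol.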